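Student: What can be said about the barrier of this rearrangement before anything is computed for the molecule itself?

Tutor: Begin with the drawings, and only then look at relatives of the reaction. The reactant is `C#[C:8][N@H+:1](C=C)[O-:3]`. Its nitrogen N1 carries a formal positive charge and four partners: a hydrogen, a vinyl group, the ethynyl carbon C8, and the oxygen O3, which carries the formal negative charge. The product is `C#[C:8][O:3][NH:1]C=C`. There the ethynyl carbon sits on oxygen, the nitrogen keeps its hydrogen and its vinyl group, and both formal charges are gone. Comparing the two drawings, O3-C8 forms and N1-C8 breaks, while N1 and O3 stay bonded. The three reacting atoms N1, O3 and C8 therefore form a ring of three atoms at the transition state.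

Which relatives can we lean on? The members of the class share this much: O3-C8 forms, and N1-C8 breaks, from one reactant molecule, in the RGD1 data set, computed anew at B3LYP-D3(BJ)/def2-SVP. Nothing else is shared by rule. The numbers of the class are counted over the 47 reactions of this class from the RGD1 data set that we have computed anew, each with a path of our own that joins its two ends.

Take geometry before energy. How long are the two changing bonds at the saddle points of these relatives? Counted over them, one finds a median O3-C8 length of 1.71 Å at the transition states of the class and a 10th-percentile N1-C8 length of 1.53 Å. What does that say for our molecule? For the new bond, the class card's estimate of 1.71 Å for O3-C8 at the transition state, made without this reaction, came out 0.10 Å too long. For the bond that is given up, the class card's estimate of 1.59 Å for N1-C8 at the transition state, made without this reaction, came out 0.16 Å too long. The optimised saddle point of this reaction itself has lengths of 1.61 Å for O3-C8 and 1.43 Å for N1-C8 at the transition state. To speak of how far a bond has changed we need a yardstick: the bond orders are of Wiberg's kind, in the IAO basis, at B3LYP-D3(BJ)/def2-SVP. On that yardstick, O3-C8 is further along than N1-C8 at the transition state, and the transition state is early.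

Now the energies, and a convention comes with them: unless something else is named, an energy here is an electronic energy at ωB97M-V/def2-TZVP on geometries from B3LYP-D3(BJ)/def2-SVP in the gas phase, and a barrier is counted from the minimum at the reactant end of the path. How high do the relatives lie? The anchor is a median barrier of the class of 27.2 kcal/mol in electronic energy above the minimum at the reactant end of the path. The spread around it runs from a 10th-percentile barrier of the class of 18.2 kcal/mol to a 90th-percentile barrier of the class of 35.3 kcal/mol. The same count yields a median reaction energy of the class of -24.0 kcal/mol in electronic energy. A median is a place to start from; it is a count over relatives and says nothing computed for our molecule.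

How near did the card come? Here the class card's estimate of 27.5 kcal/mol for the barrier in electronic energy above the minimum at the reactant end of the path at ωB97M-V/def2-TZVP//B3LYP-D3(BJ)/def2-SVP in the gas phase, made without this reaction, came out 3.7 kcal/mol too high. How far does such an estimate stray across the whole count? The answer is a mean absolute error of 8.0 kcal/mol for the card's own estimate of the barrier in electronic energy (the median of the other members), each member left out in turn.

What remains is the molecule's own result. Between its two ends, the path of this rearrangement has a reaction energy of -28.0 kcal/mol in electronic energy between the minima at the two ends of the path at ωB97M-V/def2-TZVP//B3LYP-D3(BJ)/def2-SVP in the gas phase. For the climb to the three-atom ring, the calculation finds a barrier of 23.8 kcal/mol in electronic energy above the minimum at the reactant end of the path at ωB97M-V/def2-TZVP//B3LYP-D3(BJ)/def2-SVP in the gas phase.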